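Read the groups off the drawing with me: `[CH3:6][OH:7].COC(=O)c1ccc([C:4](C)=[O:9])cc1>>[CH2:6]=[O:7].COC(=O)c1ccc([C@H:4](C)[OH:9])cc1`. On the left, C6 bears O7, H6 and two other hydrogens, and O7 carries H7. In the second molecule, C4 sits between a methyl group and a benzene ring, O9 is double-bonded to C4, and the ring carries an ester group in the para position. On the right of the arrow you find `C=O` and `COC(=O)c1ccc([C@H](C)O)cc1`.

As drawn, from left to right, this step is an uncatalysed transfer of two hydrogens from an alcohol to a carbonyl group.

Which bonds change? H6-C4 and H7-O9 form, while H6-C6 and O7-H7 break. C6-O7 rises to a double bond, and C4-O9 drops to a single bond.

What could you foresee from this? From these structures the forecaster reasoned that a proton would shift cheaply between O7 and O9, and that pushing a hydride from C6 onto C4 would be the expensive part. With no metal or acid to help, the barrier should be high. H7 was expected to lead: O7-H7 should lengthen and H7-O9 should shorten while H6 still sat close to C6. The forecaster reasoned that the hydride would then complete the step, so the path would run in two stages. The forecaster thought the reaction would be close to thermoneutral, so the transition state should sit near the middle of the path.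

Now walk along the computed path. Unless something else is named, an energy here is an electronic energy at B3LYP-D3(BJ)/def2-SVP in the gas phase, and a barrier is counted from the complex of the two partners. The charges are IAO charges and the bond orders are of Wiberg's kind, in the IAO basis.

Keep your eye on H6, between C6 and C4, and on H7, between O7 and O9. 25% into the stretch of the path in which the bonds change, the electronic energy at B3LYP-D3(BJ)/def2-SVP in the gas phase stands at 22.3 kcal/mol above the complex of the two partners; H6-C4 is 1.68 Å long (bond order 0.12), H7-O9 is 1.44 Å long (0.18), H6-C6 is 1.12 Å long (0.83), O7-H7 is 0.99 Å long (0.69).

Where does the transition state lie? The transition state lies at 45% of the stretch of the path in which the bonds change. The blind forecast that the transition state would be central holds: judged by how far the bond changes have come, the transition state is central.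

How high is the climb at that point? The calculation gives a 36.9 kcal/mol barrier in electronic energy above the complex of the two partners at B3LYP-D3(BJ)/def2-SVP in the gas phase. Beside it stands a 40.7 kcal/mol barrier in electronic energy above the complex of the two partners at ωB97M-V/def2-TZVP//B3LYP-D3(BJ)/def2-SVP in the gas phase. The blind forecast of 42.0 kcal/mol for the barrier in electronic energy above the complex of the two partners at B3LYP-D3(BJ)/def2-SVP in the gas phase came out 5.1 kcal/mol too high.

Do the bonds change together or one after the other? The blind forecast that H7-O9 would change before H6-C4 along the path does not hold: along the path H7-O9 and H6-C4 change together. For the two bonds that form, H7-O9 reaches half of its change at 41% of the stretch of the path in which the bonds change, while H6-C4 reaches half of its change at 45% of that stretch.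

How does H7 stand between O7 and O9 at the transition state? At the transition state, H7-O9 and O7-H7 are about equally far along. And H6, between C6 and C4? H6-C6 and H6-C4 are about equally far along at the transition state.

What about the shape of the whole path? The blind forecast that the path would run in two stages does not hold: the path runs in one stage.

Now look at H6-C6 and O7-H7, the bonds that break. 72% into the stretch of the path in which the bonds change, the electronic energy at B3LYP-D3(BJ)/def2-SVP in the gas phase stands at 28.1 kcal/mol above the complex of the two partners; H6-C4 is 1.13 Å long (bond order 0.79), H7-O9 is 0.98 Å long (0.75), H6-C6 is 1.66 Å long (0.13), O7-H7 is 1.59 Å long (0.13).

The point at 72% of that stretch is not the path's end: its energy stands 17.0 kcal/mol above the minimum at the product end of the path. The step has a reaction energy of 11.1 kcal/mol in electronic energy between the minima at the two ends of the path at B3LYP-D3(BJ)/def2-SVP in the gas phase. At this level and between these minima, the step is more uphill than the nearly thermoneutral reaction the forecaster expected.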